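`CC[C@:4]1(C(F)(F)F)[CH2:6][C:3](=O)[O:7]1>>CC[C:4](C(F)(F)F)=[CH2:6].O=[C:3]=[O:7]`

`CC[C@@:4]1(C2CC2)[CH2:6][C:3](=O)[O:7]1>>CC[C:4](C1CC1)=[CH2:6].O=[C:3]=[O:7]`

The two reactions drawn here belong to one class: read from left to right, each is a loss of carbon dioxide from a beta-lactone ([2+2] cycloreversion to an alkene).

Both reactions share one ring and one set of bond changes. Each starting molecule is a lactone whose four-membered ring holds three carbons and one oxygen, with an ethyl group on one ring carbon. Around the ring, C4 is bonded to O7 and C6, C6 is a methylene carbon joined to C3, and C3 is the carbonyl carbon, which also carries O7. In both reactions C6-C3 breaks and C4-O7 breaks. No new pair of atoms becomes bonded. C6-C4 rises to a double bond, and O7-C3 rises to a double bond.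

One group is changed. The trifluoromethyl member has a trifluoromethyl group on C4, and the cyclopropyl member has a cyclopropyl group there. This group sits directly on a reacting atom, C4, which is one end of the breaking C4-O7 bond, and it shares that carbon with the ethyl group. Both reactions give carbon dioxide, built from C3, O7 and the carbonyl oxygen. The second product is an alkene with a methylene end at C6, and its C4 still bears the ethyl group and the group that marks the member.

The zero of both barriers is the reactant at its lowest located minimum; two barriers that lie 1.0 kcal/mol or less apart count as too close to call; each structure is the one optimised at B3LYP-D3(BJ)/def2-SVP, whatever the level of its energy; the numbers compared are electronic energies in the gas phase.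

The barriers at B3LYP-D3(BJ)/def2-SVP are 39.3 kcal/mol for the trifluoromethyl member and 31.4 kcal/mol for the cyclopropyl member: the two lie 7.9 kcal/mol apart, and the cyclopropyl member has the lower barrier.

At ωB97M-V/def2-TZVP the calculation gives 44.6 kcal/mol for the trifluoromethyl member and 35.6 kcal/mol for the cyclopropyl member, a gap of 9.0 kcal/mol with the cyclopropyl member as the lower.

Between B3LYP-D3(BJ)/def2-SVP and ωB97M-V/def2-TZVP the two barriers move by +5.3 kcal/mol (the trifluoromethyl member) and +4.2 kcal/mol (the cyclopropyl member); the gap between the two, counted as the cyclopropyl member's barrier less the trifluoromethyl member's, changes from -7.9 kcal/mol to -9.0 kcal/mol, by 1.1 kcal/mol.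

Over 196 counted pairs, made of 106 reactions of this class, the median size of a barrier's move is 6.1 kcal/mol, that of a gap's move 0.8 kcal/mol; 2.0 kcal/mol or less is the move of eight gaps in ten; of the 151 pairs whose gap is called at B3LYP-D3(BJ)/def2-SVP, the order at ωB97M-V/def2-TZVP is the same in 119, the reverse in 4 and too close to call in 28; this pair is among those counted.

Where a further pair of the class comes in, the gap at ωB97M-V/def2-TZVP is usually found within 2.0 kcal/mol of the gap at B3LYP-D3(BJ)/def2-SVP; a single barrier is another matter: its median move, 6.1 kcal/mol, is at least twice the gap's, 0.8 kcal/mol; these numbers leave aside how near either level comes to the truth.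

For this pair the gap's move is 1.1 kcal/mol: within the 2.0 kcal/mol that covers eight cases of ten; and the order stands: the lower barrier is the cyclopropyl member's at B3LYP-D3(BJ)/def2-SVP and at ωB97M-V/def2-TZVP.

How often such an estimate holds was counted on some computed cases of the class; for further cases it may hold less often.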